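`C/[N:8]=[N+:3](\C)[N-:7]C.C[CH:5]=[CH2:1]>>C[N:8]1[N:3](C)[N:7](C)[C@H:5](C)[CH2:1]1`

`C/[N:8]=[N+:3](\C)[N-:7]C.C[Se][CH:5]=[CH2:1]>>C[Se][C@H:5]1[N:7](C)[N:3](C)[N:8](C)[CH2:1]1`

The pair shown is made of two reactions of a single class: from left to right as drawn, a 1,3-dipolar cycloaddition of an azimine to an alkene each time.

In the methyl member and the methylseleno member alike, the left-hand side holds the same azimine: a chain of three nitrogens, N8, N3 and N7, each carrying a methyl group, with a double bond from N8 to N3, a formal positive charge on N3 and a formal negative charge on N7. Beside it stands an alkene, whose double bond joins C1, a methylene end, to C5. The right-hand side of each reaction is a single molecule, a saturated five-membered ring running N8, N3, N7, C5, C1, with no formal charges. It has two bonds that the left-hand side lacks: N8-C1 and N7-C5. N8-N3 drops to a single bond, and C1-C5 drops to a single bond; no connection between two atoms is gone. The one group changed is the substituent on C5: a methyl group, attached through carbon, in the methyl member, and a methylseleno group, attached through selenium, in the methylseleno member. On the left-hand side it stands on an alkene carbon, on the right-hand side on a ring carbon bonded to N7 and C1; on both sides, then, it sits directly on an atom whose bonds change.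

The four numbers rest on the structures optimised in the gas phase; a difference of 1.0 kcal/mol or less is too close to call; above that, the lower reaction energy is the more negative or less positive one; either member's reaction energy is a difference between the separate, relaxed molecules of the two sides: right-hand side less left-hand side; only the medium changes; the reaction energies stay electronic and at B3LYP-D3(BJ)/def2-SVP.

In the gas phase the methyl member shows a reaction energy of -28.8 kcal/mol, the methylseleno member one of -32.1 kcal/mol: the methylseleno member is lower in reaction energy by 3.3 kcal/mol.

The reaction energies in a conductor-like polarizable continuum model of acetonitrile are -25.6 kcal/mol (the methyl member) and -28.2 kcal/mol (the methylseleno member); the methylseleno member's reaction energy is the lower of the two, by 2.6 kcal/mol.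

The methylseleno member's reaction energy less the methyl member's equals the energy of an exchange on paper, in which the methylseleno member's reaction runs forwards and the methyl member's backwards.

From the gas phase to the conductor-like model of acetonitrile, +3.2 kcal/mol is the shift of the methyl member's reaction energy and +3.9 kcal/mol that of the methylseleno member's; that takes the difference from -3.3 kcal/mol to -2.6 kcal/mol: a change of 0.7 kcal/mol.

In this class, where 289 pairs of 214 reactions are counted, the median shift of a reaction energy is 6.1 kcal/mol in size, the median change of a difference 1.0 kcal/mol; eight in ten differences change by 1.7 kcal/mol or less; ranking is possible in the gas phase for 224 pairs: in the conductor-like model of acetonitrile the ranking comes out the same in 193, opposite in 1, too close to call in 30; that count includes this pair.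

In the case of one more pair from this class, the difference in the conductor-like model of acetonitrile can be put equal to the one in the gas phase, a rule that is off by 1.7 kcal/mol or less eight times out of ten; the lower member stays the lower in 193 of 224 pairs that can be ranked; for a single reaction energy the median shift is 6.1 kcal/mol, two times the difference's 1.0 kcal/mol or more; whether the continuum model is right in itself, these counts do not say.

This pair: a change of 0.7 kcal/mol in the difference, within the 1.7 kcal/mol that covers eight pairs in ten; and the methylseleno member keeps the lower reaction energy from the gas phase to the conductor-like model of acetonitrile.

How often such an estimate holds was counted on some computed cases of the class; for further cases it may hold less often.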